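The fluoro member is drawn as `C[C:9](C)=[CH:10]F.C[C:2](=[O:1])[O:5][OH:8]>>C[C:9]1(C)[C@H:10](F)[O:8]1.C[C:2]([OH:1])=[O:5]`, and the bromo member as `C[C:9](C)=[CH:10]Br.C[C:2](=[O:1])[O:5][OH:8]>>C[C:9]1(C)[C@@H:10](Br)[O:8]1.C[C:2]([OH:1])=[O:5]`.

The pair shown is made of two reactions of a single class: each time, from left to right as drawn, an epoxidation of an alkene by a peracid (the Prilezhaev reaction).

Both members share one oxidant, the peracid with the labelled chain O1, C2, O5 and O8, the last of which bears H8, and both start from an alkene with a carbon-carbon double bond between C9 and C10 and two methyl groups on C9. Each left-hand side therefore holds that peracid beside a halogenated alkene. Each right-hand side holds two molecules: an epoxide, whose three-membered ring consists of C9, C10 and O8, and a carboxylic acid, in which C2 bears O5 and O1, with the former H8 on O1. In both members, the right-hand side has the bonds C9-O8, C10-O8 and H8-O1, which the left-hand side lacks, and the bonds O8-H8 and O8-O5 are gone. C9-C10 drops to a single bond, C2-O1 drops to a single bond, and O5-C2 rises to a double bond. The one group that is changed is the halogen: fluorine in the fluoro member, bromine in the bromo member. On the left-hand side it sits on the alkene carbon C10; on the right-hand side it sits on the same atom, now a ring carbon bonded to O8. The group therefore stands directly on an atom whose bonds change, while C2, O1, O5 and H8 belong to the other molecule on each side.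

One definition serves both members: right-hand side less left-hand side, taken between the separate, relaxed molecules of the two sides; lower means further towards the negative; at 1.0 kcal/mol or less apart, two reaction energies are too close to call; the structures of reactants and products were optimised once, at B3LYP-D3(BJ)/def2-SVP, and both levels use them; gas phase and electronic energy are common to the four reaction energies.

For the reaction energy at B3LYP-D3(BJ)/def2-SVP the calculation returns -55.3 kcal/mol for the fluoro member and -50.3 kcal/mol for the bromo member: the fluoro member is lower in reaction energy by 5.0 kcal/mol.

At B3LYP-D3(BJ)/def2-TZVP the fluoro member shows a reaction energy of -52.2 kcal/mol, the bromo member one of -47.7 kcal/mol; the two differ by 4.5 kcal/mol, with the fluoro member the lower.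

The difference, the bromo member's reaction energy less the fluoro member's, is itself a reaction energy: that of a formal exchange, the bromo member's reaction run forwards and the fluoro member's run backwards.

The shifts from B3LYP-D3(BJ)/def2-SVP to B3LYP-D3(BJ)/def2-TZVP are +3.1 kcal/mol (the fluoro member) and +2.6 kcal/mol (the bromo member); with its sign, the difference is +5.0 kcal/mol before and +4.5 kcal/mol after the change, 0.5 kcal/mol apart.

In this class, where 756 pairs of 492 reactions are counted, by size, reaction energies shift by 2.8 kcal/mol in the median and differences change by 0.2 kcal/mol; eight in ten differences change by no more than 0.5 kcal/mol; ranking is possible at B3LYP-D3(BJ)/def2-SVP for 418 pairs: at B3LYP-D3(BJ)/def2-TZVP the ranking comes out the same in 401, opposite in none, too close to call in 17; this pair was itself counted for the class.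

For a pair of the class that was not counted, the difference at B3LYP-D3(BJ)/def2-SVP serves as the estimate at B3LYP-D3(BJ)/def2-TZVP, to within 0.5 kcal/mol eight times out of ten; in 401 of the 418 ranked pairs the lower member stays the same; a difference changes by 0.2 kcal/mol in the median, a reaction energy on its own shifts by 2.8 kcal/mol: at least twice as much; the 0.5 kcal/mol reflects how the differences scatter, not how accurate either level is.

Carried over unchanged, this pair's difference would be off by 0.5 kcal/mol, within the 0.5 kcal/mol allowed; the ranking is the same both times: the fluoro member lies lower at B3LYP-D3(BJ)/def2-SVP and at B3LYP-D3(BJ)/def2-TZVP.

How often such an estimate holds was counted on some computed cases of the class; for further cases it may hold less often.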